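`C/[C:4](C[N:7](C)[CH:6]=O)=[CH:9]/O`

A: Begin with the ring in which the bonds change. At the saddle point the reacting atoms C4, C9, C6 and N7 form a ring of four atoms.
B: Read me the reactant along that ring.
A: The reactant is `C/[C:4](C[N:7](C)[CH:6]=O)=[CH:9]/O`. C4 carries a methyl group and a methylene group, and it is double-bonded to C9, which bears the hydroxyl group. The methylene group leads on to N7, and N7 holds a methyl group and the formyl carbon C6.
B: And the product?
A: It is `C[C@@:4]1([C@@H:9](O)[CH:6]=O)C[N:7]1C`. The formyl carbon leaves nitrogen, so N7-C6 breaks. It is taken up by the hydroxyl-bearing carbon, so C6-C9 forms. Nitrogen turns to the methyl-bearing carbon, so N7-C4 forms. C4, the methylene carbon and N7 then make up a three-membered ring in the product.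
B: What becomes of the double bond?
A: C4-C9 drops to a single bond.
B: Four bonds change in the same step. How high is the saddle point, and from which structure do you count?
A: For the convention, the level is B3LYP-D3(BJ)/def2-SVP in the gas phase and the energies are given in electronic energy, unless something else is named; a barrier is counted from the minimum at the reactant end of the path.
B: How high is the barrier where the geometries were optimised?
A: The calculation gives a barrier of 73.3 kcal/mol in electronic energy above the minimum at the reactant end of the path at B3LYP-D3(BJ)/def2-SVP in the gas phase.
B: And the energy between the two ends?
A: For the step as a whole the calculation gives a reaction energy of 38.1 kcal/mol in electronic energy between the minima at the two ends of the path at B3LYP-D3(BJ)/def2-SVP in the gas phase.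
B: Now keep those structures and leave out the dispersion term. What comes out?
A: A single point gives a barrier of 73.5 kcal/mol in electronic energy above the minimum at the reactant end of the path at B3LYP/def2-SVP//B3LYP-D3(BJ)/def2-SVP in the gas phase.
B: What is the size of that shift?
A: As for the term itself, at B3LYP-D3(BJ)/def2-SVP, in electronic energy, the D3(BJ) dispersion term moves the barrier, counted from the minimum at the reactant end of the path, by 0.2 kcal/mol, which counts as about the same.
B: Does the reaction energy move?
A: Here the calculation gives a reaction energy of 37.9 kcal/mol in electronic energy between the minima at the two ends of the path at B3LYP/def2-SVP//B3LYP-D3(BJ)/def2-SVP in the gas phase.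
B: Then the third level, again as single points. Which barrier does it give?
A: The calculation gives a barrier of 72.7 kcal/mol in electronic energy above the minimum at the reactant end of the path at M06-2X/def2-TZVP//B3LYP-D3(BJ)/def2-SVP in the gas phase.
B: And against the starting value?
A: As for that shift, going from B3LYP-D3(BJ)/def2-SVP to M06-2X/def2-TZVP//B3LYP-D3(BJ)/def2-SVP, in electronic energy in the gas phase, moves the barrier, counted from the minimum at the reactant end of the path, by 0.6 kcal/mol, which counts as about the same.
B: What of the reaction energy there?
A: The calculation gives a reaction energy of 29.9 kcal/mol in electronic energy between the minima at the two ends of the path at M06-2X/def2-TZVP//B3LYP-D3(BJ)/def2-SVP in the gas phase.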